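Two bonds have to be made in `CC(C)/[CH:2]=[S+:9]/[O-:6].C/[CH:8]=[CH:1]/C=O>>CC(C)[C@@H:2]1[S:9][O:6][C@H:8](C)[C@H:1]1C=O`: C2-C1 and O6-C8. Of the double bonds drawn, C2-S9 drops to a single bond and C1-C8 drops to a single bond.

The step drawn here, read from left to right, is a 1,3-dipolar cycloaddition of a sulfine (a thiocarbonyl oxide) to an alkene. This sulfine has two forms, and this step starts from the one with the larger group on carbon across from the oxygen; its barrier and reaction energy count from that form alone.

What does each molecule bring to the reacting atoms? In the sulfine, C2 bears an isopropyl group and a hydrogen, S9 carries the formal positive charge and O6 the formal negative charge. In the alkene, C8 bears a methyl group and a hydrogen, C1 bears a formyl group and a hydrogen, and the methyl and formyl groups stand trans across C1-C8.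

Which end meets which? The carbon end of the sulfine, C2, meets C1, the alkene carbon with the formyl group. The oxygen end, O6, meets C8, the alkene carbon with the methyl group. At the saddle point the reacting atoms form a ring of five atoms; its shape is exo, with formyl as the reference group, and s-trans at that same group.

What is new in the product? A saturated five-membered ring holds sulfur and oxygen side by side. S9 and O6 carry no formal charge, and C2, C1 and C8 are now stereocentres.

In this class two molecules meet at the saddle point; its barriers here are measured from the separated molecules, at B3LYP-D3(BJ)/def2-SVP, on that level's own geometries and harmonic frequencies, each gas ideal at 1 atm, 298.15 K. The Gibbs free energy of activation is the electronic barrier plus the changes in zero-point energy and thermal enthalpy, plus the entropy term, which is minus the temperature times the change in entropy. This step's barrier goes from 4.1 kcal/mol in electronic energy to 19.2 kcal/mol in free energy: by +15.1 kcal/mol. Two molecules become one unit at the saddle point, so free motion turns into vibration: the entropy term alone comes to +14.2 kcal/mol.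

Among 491 steps of this class the correction runs from +14.0 kcal/mol to +15.8 kcal/mol in four cases of five, with +14.9 kcal/mol as its median; the step told here lies inside that range. On a further step of the class add 14.9 kcal/mol to the electronic barrier and keep a margin of 0.9 kcal/mol: that held in at least four of five counted steps. Here: 19.0 kcal/mol by the sum, 19.2 kcal/mol by the calculation: 0.2 kcal/mol apart, inside the margin. A basis as small as def2-SVP describes oxidised sulfur poorly. B3LYP-D3(BJ)/def2-SVP puts this step's electronic barrier too low: on the same geometries ωB97M-V/def2-TZVP gives 15.7 kcal/mol.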